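I start with the drawn molecules. One is `Clc1ccc([C:5](=[O:4])[SiH3:1])cc1`. C5 carries O4 as a carbonyl oxygen, the silyl group at Si1, and a 4-chlorophenyl ring. The other is `c1coc([C:5](=[O:4])[SiH3:1])n1`. Its C5 carries the same O4 and the same silyl group, and an oxazol-2-yl ring takes the place of the chlorophenyl ring.

What sits right next to C5? In the oxazol-2-yl member, the ring carbon bonded to C5 stands between a ring oxygen and a ring nitrogen. In the 4-chlorophenyl member, that ring carbon has two ring carbons beside it, and the chlorine sits para, across the ring.

Now the step itself, `Clc1ccc([C:5](=[O:4])[SiH3:1])cc1>>Clc1ccc([C:5][O:4][SiH3:1])cc1`, and its partner, `c1coc([C:5](=[O:4])[SiH3:1])n1>>c1coc([C:5][O:4][SiH3:1])n1`. The silyl group moves from carbon to oxygen. Si1-O4 forms. Si1-C5 breaks. C5-O4 drops to a single bond. I fix one point here: the one change is the group on C5, and C5 is itself a reacting atom.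

What would one expect from these structures? The forecaster reasoned that the electron pair of Si1-C5 would stay behind on C5. It pictured carbanion-like character at that carbon in the transition state. The forecaster expected any group that stabilizes negative charge there to lower the barrier. It judged the oxazol-2-yl ring a strong acceptor and the 4-chlorophenyl ring a weak one. The forecaster also thought the ring nitrogen could offer its lone pair to the migrating silicon. The forecaster concluded that the oxazol-2-yl member would have the lower barrier. It also guessed at the size of the gap.

Energies are given in electronic energy at ωB97M-V/def2-TZVP//B3LYP-D3(BJ)/def2-SVP in the gas phase, unless something else is named, and a barrier is counted from the reactant at its lowest located minimum. The blind forecast that the oxazol-2-yl member would have the lower barrier does not hold: the barrier in electronic energy above the reactant at its lowest located minimum at ωB97M-V/def2-TZVP//B3LYP-D3(BJ)/def2-SVP in the gas phase for the 4-chlorophenyl member, 28.2 kcal/mol, is lower than that for the oxazol-2-yl member, 33.5 kcal/mol. On the size of the gap, the blind forecast of 3.5 kcal/mol for the gap by which the oxazol-2-yl member would lie below the other, both barriers taken in electronic energy above the reactant at its lowest located minimum at ωB97M-V/def2-TZVP//B3LYP-D3(BJ)/def2-SVP in the gas phase, came out 8.8 kcal/mol too large. Going from one member to the other, the barrier in electronic energy above the reactant at its lowest located minimum at ωB97M-V/def2-TZVP//B3LYP-D3(BJ)/def2-SVP in the gas phase of the 4-chlorophenyl member lies 5.3 kcal/mol below that of the oxazol-2-yl member.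

Now I open both saddle points. One convention comes along for this part: charges are IAO charges and bond orders are Wiberg bond orders in the IAO basis, at B3LYP-D3(BJ)/def2-SVP. The group sits on C5, so I take the breaking bond at that carbon next.

Si1-C5 at the transition state of the 4-chlorophenyl member, 2.05 Å, is longer than that bond at the transition state of the oxazol-2-yl member, 2.01 Å. Then I turn to the forming bond at O4, where Si1-O4 at the transition state of the 4-chlorophenyl member, 1.82 Å, is shorter than that bond at the transition state of the oxazol-2-yl member, 1.86 Å. For the place of each saddle point on the path, the transition state is central in both members.

Next I read the charges. At the oxygen, the charge on O4 at the transition state of the oxazol-2-yl member, -0.44 e, is more positive than that at the transition state of the 4-chlorophenyl member, -0.48 e. For the other two reacting atoms, the two members are about the same in the charge on Si1 and the charge on C5, all at the transition state.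

I move on to where the step ends. At the far side, the reaction energy in electronic energy between the separate, relaxed molecules of the two sides at ωB97M-V/def2-TZVP//B3LYP-D3(BJ)/def2-SVP in the gas phase for the oxazol-2-yl member, 28.7 kcal/mol, is higher than that for the 4-chlorophenyl member, 25.9 kcal/mol. Last, I return to the two barriers, where the barrier in electronic energy above the reactant at its lowest located minimum at B3LYP-D3(BJ)/def2-SVP in the gas phase for the 4-chlorophenyl member, 34.9 kcal/mol, is lower than that for the oxazol-2-yl member, 39.4 kcal/mol.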